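`COC(=O)[C@@]1(F)C[C@H:7]2[CH:9]=[CH:5][C@@H:8]1[C:3](=O)[O:2]2`

Start with what hangs where on this bicycle. C8 carries the lactone carbonyl carbon C3, and its ring neighbour is a quaternary carbon bearing a fluorine and an ester group. C7 carries the lactone oxygen O2, and its ring neighbour is a plain methylene. C5 is bonded to C8, C9 is bonded to C7, and a double bond joins C5 and C9. The step as drawn is `COC(=O)[C@@]1(F)C[C@H:7]2[CH:9]=[CH:5][C@@H:8]1[C:3](=O)[O:2]2>>O=[C:3]=[O:2].COC(=O)[C@@]1(F)C[CH:7]=[CH:9][CH:5]=[CH:8]1`.

As drawn, from left to right, this step is a retro-Diels-Alder loss of carbon dioxide from the bicyclic adduct of a 2-pyrone and an alkene.

Two bonds must break, C8-C3 and C7-O2. O2-C3 rises to a double bond in the carbon dioxide that leaves. In the ring, C8-C5 and C9-C7 rise to double bonds, while C5-C9 drops to a single bond. The quaternary carbon keeps its fluorine and its ester group.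

What should one expect from these structures? The forecaster reasoned that an extrusion of this kind passes through a single transition state with no intermediate. The forecaster judged C7-O2 to be polar and weaker than a carbon-carbon bond. It reasoned that developing carbonyl character on C3 should assist that cleavage. It expected the fluorine and the ester group to do little to weaken C8-C3. The forecaster concluded that C7-O2 would change earlier along the path, with C8-C3 lagging. It reasoned that two cleavages in a rigid bicycle would demand energy before the new double bonds develop. The forecaster pictured a central transition state. The forecaster guessed the barrier height from this family of extrusions and from the fluorinated quaternary centre.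

Now for the path itself. The level is B3LYP-D3(BJ)/def2-SVP in the gas phase, the energies are given in electronic energy and a barrier is counted from the minimum at the reactant end of the path, unless something else is named. The bond orders are of Wiberg's kind, in the IAO basis and the charges are IAO charges.

The two bonds to watch are C7-O2 and C8-C3, and in the calculation the point at 25% of the stretch of the path in which the bonds change has an electronic energy at B3LYP-D3(BJ)/def2-SVP in the gas phase of 21.9 kcal/mol above the minimum at the reactant end of the path, with 1.60 Å for C8-C3 (bond order 0.84), 1.90 Å for C7-O2 (0.62).

Where does the transition state lie? The transition state is reached at 51% of the stretch of the path in which the bonds change. The blind forecast that the transition state would be central holds: early or late is judged here by the bond orders: on average the two breaking bonds have come 53% of their way at the transition state (early under 40%, late over 60%), which makes it central; the place on the way, in per cent of the stretch, is a second measure.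

How high is the barrier? The calculation puts it at a 37.5 kcal/mol barrier in electronic energy above the minimum at the reactant end of the path at ωB97M-V/def2-TZVP//B3LYP-D3(BJ)/def2-SVP in the gas phase. The path's own figure is a 30.6 kcal/mol barrier in electronic energy above the minimum at the reactant end of the path at B3LYP-D3(BJ)/def2-SVP in the gas phase. The blind forecast of 32.0 kcal/mol for the barrier in electronic energy above the minimum at the reactant end of the path at B3LYP-D3(BJ)/def2-SVP in the gas phase lies 1.4 kcal/mol over the calculated value and counts as a hit.

Do the two bonds change together or one after the other? The blind forecast that C7-O2 would change before C8-C3 along the path holds: along the path C8-C3 lags behind C7-O2. In numbers, C7-O2 is half changed at 39% of the stretch of the path in which the bonds change, and C8-C3 is half changed at 58% of that stretch.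

As for the shape of the whole profile, the blind forecast that the path would run in one stage holds: the path runs in one stage.

Then look at C8-C3 and C7-O2 once more: the point at 96% of the stretch of the path in which the bonds change has an electronic energy at B3LYP-D3(BJ)/def2-SVP in the gas phase of 10.5 kcal/mol above the minimum at the reactant end of the path, with 2.34 Å for C8-C3 (bond order 0.09), 2.46 Å for C7-O2 (0.02).

The path goes on beyond the point at 96% of that stretch: the energy there is still 21.1 kcal/mol above the minimum at the product end of the path. Overall the step has a reaction energy of -10.6 kcal/mol in electronic energy between the minima at the two ends of the path at B3LYP-D3(BJ)/def2-SVP in the gas phase.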